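The groups on and next to the reacting atoms can be read off the drawing of the step, `[H]/N=[C:6](\N)[C:3](=C)C.N[NH2:1]>>C=[C:3](C)[NH:1]N.[H]/N=[CH:6]\N`. The class of this step gathers steps that start from two molecules, drawn from a public data set and recomputed at one level, in each of which, as here, a carbon-hydrogen bond forms, a carbon-nitrogen bond forms, a carbon-carbon bond breaks and a hydrogen-nitrogen bond breaks. The class takes in which changing bonds share an atom and leaves out all else in a structure; in size the members go up to 10 non-hydrogen atoms. One reactant, `[H]/N=[C:6](\N)[C:3](=C)C`, is an amidine: its carbon C6 carries a doubly bonded imine nitrogen with one hydrogen and a singly bonded amino nitrogen. The third neighbour of C6 is C3, an alkene carbon that bears a methyl group and, through its double bond, a methylene end. The other reactant, `N[NH2:1]`, is hydrazine, in which N1 bears H1, one further hydrogen and the second nitrogen. Neither reacting carbon carries a hydrogen as drawn: C6 and C3 each have three non-hydrogen neighbours. Four bonds change among four atoms: C6-C3 breaks, N1-H1 breaks, C3-N1 forms and C6-H1 forms. The two bonds that break share no atom, and the same is true of the two bonds that form, while each bond that forms shares one atom with each bond that breaks. At the saddle point C6, C3, N1 and H1 make up a ring of four atoms. The products are `C=[C:3](C)[NH:1]N`, where the alkene carbon C3 now bears N1 of the hydrazine unit, and `[H]/N=[CH:6]\N`, where C6 now bears the former H1. B3LYP-D3(BJ)/def2-SVP for energies, geometries and harmonic frequencies alike, ideal gases at 298.15 K and 1 atm each; in this class two molecules meet at the saddle point, and barriers count from the separated molecules. To reach a free energy of activation the electronic barrier is corrected for zero-point energy, for thermal enthalpy and, through minus the temperature times its change, for entropy. This step's barrier goes from 62.3 kcal/mol in electronic energy to 72.5 kcal/mol in free energy: by +10.2 kcal/mol. +11.2 kcal/mol is the entropy term by itself: where two molecules moved and turned freely, one unit does so at the saddle point, and the rest has become vibration. +9.7 kcal/mol is the median correction over 88 of the class's steps, and +8.3 kcal/mol to +11.2 kcal/mol holds four in five of them; the step told here lies inside that range. An estimate for a further step of the class: its electronic barrier and 9.7 kcal/mol on top, give or take 1.5 kcal/mol; at least four counted steps in five bear that out. 62.3 kcal/mol plus 9.7 kcal/mol makes 72.0 kcal/mol; computed: 72.5 kcal/mol; the gap, 0.5 kcal/mol, lies inside the margin.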